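`C[C:4](=[O:8])[N:2](c1ccccc1)[SiH3:6]>>C/[C:4]([O:8][SiH3:6])=[N:2]\c1ccccc1`

`COc1ccc([N:2]([SiH3:6])[C:4](C)=[O:8])cc1>>COc1ccc(/[N:2]=[C:4](\C)[O:8][SiH3:6])cc1`

The two reactions shown share their class: either one, taken from left to right as drawn, is a 1,3-shift of a silyl group from nitrogen to oxygen.

A single change separates the two structures: the ring carbon opposite the one bonded to N2 carries a hydrogen atom in the hydrogen member and a methoxy group in the methoxy member. On the left-hand side of each reaction, N2 carries three groups: the aryl ring, the silyl group with Si6, and the acetyl group, whose carbon C4 bears a methyl group and a double bond to O8. On the right-hand side, N2 carries the aryl ring and a double bond to C4, and C4 bears the methyl group and O8, which holds the silyl group. In both reactions the Si6-O8 bond forms and the Si6-N2 bond breaks, while N2-C4 rises to a double bond and C4-O8 drops to a single bond. On each side, the changed group stands across the ring from N2, with the ring atoms between it and the atoms whose bonds change.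

Lower means more negative or less positive, and a lower member is named only where the two differ by more than 1.0 kcal/mol; either member's reaction energy is a difference between the reactant and the product, each at its lowest located minimum: right-hand side less left-hand side; reactants and products keep the structures optimised at B3LYP-D3(BJ)/def2-SVP, where their harmonic frequencies are computed as well; the reaction energies compared come from the single level B3LYP-D3(BJ)/def2-SVP, for the gas phase; each free energy is that of ideal gases at 1 atm and 298.15 K. The hydrogen member's reaction energy in electronic energy amounts to 3.0 kcal/mol, the methoxy member's to 3.9 kcal/mol; neither is named as the lower, since 0.9 kcal/mol is too close to call. The hydrogen member has a reaction energy of 3.5 kcal/mol in free energy, the methoxy member one of 4.9 kcal/mol; the difference comes to 1.4 kcal/mol, and the lower value belongs to the hydrogen member. The difference, the methoxy member's reaction energy less the hydrogen member's, is what a formal exchange would cost or give: the methoxy member's reaction forwards together with the hydrogen member's backwards. From electronic energy to free energy, +0.5 kcal/mol is the shift of the hydrogen member's reaction energy and +1.0 kcal/mol that of the methoxy member's: the difference goes from +0.9 kcal/mol to +1.4 kcal/mol, a change of 0.5 kcal/mol. Within the class (216 counted pairs from 160 reactions), 0.5 kcal/mol is the median size of a difference's change, 0.9 kcal/mol that of a reaction energy's shift; in eight pairs out of ten the change is 1.0 kcal/mol or less; for the 95 pairs that can be ranked in electronic energy, the ranking in free energy is the same in 66, reversed in none and too close to call in 29; the pairs counted for the class include this pair. Given a further pair from this class, the difference in electronic energy serves as the estimate in free energy, to within 1.0 kcal/mol eight times out of ten; of the 95 ranked pairs the ranking survives in 66; a difference changes by 0.5 kcal/mol in the median, a reaction energy on its own shifts by 0.9 kcal/mol: more, though not twice as much; what is measured is the change of the kind of energy, not the error of the harmonic treatment. The rule, applied to this pair, misses by 0.5 kcal/mol, within the 1.0 kcal/mol allowed; in electronic energy no lower member can be named, while in free energy the hydrogen member lies lower.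

How often such an estimate holds was counted on some computed cases of the class; for further cases it may hold less often.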